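I start with what is drawn. The reactant is `C/[C:6](=[C:1](\N)[CH3:5])[CH2:2][OH:7]`. C1 and C6 share a double bond. C1 carries an amino group and the methyl carbon C5. C6 carries another methyl group and the methylene carbon C2. C2 holds the hydroxyl oxygen O7, and O7 holds H7.

Now the products: `[CH2:2]=[O:7]`, `[CH4:5]` and `C[C:6]#[C:1]N`. One molecule becomes three. I list the changes. C5-H7 forms. O7-H7 breaks. C2-C6 breaks. C5-C1 breaks. C2-O7 rises to a double bond. C1-C6 is drawn double in the reactant and triple in the product.

I trace the atoms round: H7, O7, C2, C6, C1, C5, and back to H7. At the saddle point the reacting atoms form a ring of six atoms.

Three bonds are given up and one new bond is made. How high is the barrier for that? And how much does the number move when the level changes while the geometries stay as they are? I need a convention for the energies: barriers are counted from the minimum at the reactant end of the path; unless something else is named they are given in electronic energy, in the gas phase, at B3LYP-D3(BJ)/def2-SVP.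

I take the geometry's own level as the reference. The calculation gives a barrier of 90.9 kcal/mol in electronic energy above the minimum at the reactant end of the path at B3LYP-D3(BJ)/def2-SVP in the gas phase. For the far end of the path it gives a reaction energy of 47.6 kcal/mol in electronic energy between the minima at the two ends of the path at B3LYP-D3(BJ)/def2-SVP in the gas phase.

Next I keep functional and basis set and leave off the dispersion term. The single points give a barrier of 90.4 kcal/mol in electronic energy above the minimum at the reactant end of the path at B3LYP/def2-SVP//B3LYP-D3(BJ)/def2-SVP in the gas phase. Against the reference, going from B3LYP-D3(BJ)/def2-SVP to B3LYP/def2-SVP//B3LYP-D3(BJ)/def2-SVP, in electronic energy in the gas phase, moves the barrier, counted from the minimum at the reactant end of the path, by 0.5 kcal/mol, which counts as about the same. The calculation also gives a reaction energy of 45.0 kcal/mol in electronic energy between the minima at the two ends of the path at B3LYP/def2-SVP//B3LYP-D3(BJ)/def2-SVP in the gas phase.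

Then another functional, with another basis set. The calculation gives a barrier of 97.2 kcal/mol in electronic energy above the minimum at the reactant end of the path at M06-2X/def2-TZVP//B3LYP-D3(BJ)/def2-SVP in the gas phase. By the calculation, going from B3LYP-D3(BJ)/def2-SVP to M06-2X/def2-TZVP//B3LYP-D3(BJ)/def2-SVP, in electronic energy in the gas phase, raises the barrier, counted from the minimum at the reactant end of the path, by 6.3 kcal/mol. With it comes a reaction energy of 48.5 kcal/mol in electronic energy between the minima at the two ends of the path at M06-2X/def2-TZVP//B3LYP-D3(BJ)/def2-SVP in the gas phase.

One functional remains, in that same basis set. The calculation gives a barrier of 96.6 kcal/mol in electronic energy above the minimum at the reactant end of the path at ωB97M-V/def2-TZVP//B3LYP-D3(BJ)/def2-SVP in the gas phase. With it comes a reaction energy of 49.6 kcal/mol in electronic energy between the minima at the two ends of the path at ωB97M-V/def2-TZVP//B3LYP-D3(BJ)/def2-SVP in the gas phase. As for the shift, going from B3LYP-D3(BJ)/def2-SVP to ωB97M-V/def2-TZVP//B3LYP-D3(BJ)/def2-SVP, in electronic energy in the gas phase, raises the barrier, counted from the minimum at the reactant end of the path, by 5.7 kcal/mol.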